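How high is the barrier of this step, and which numbers can rightly carry that name? The ring of six atoms in which the bonds change comes from the reaction as drawn, `C1CC[CH:3]=[C:1]([CH:4]=[CH2:8])C1.c1ccc([CH:5]=[S:2])cc1>>c1ccc([C@@H:5]2[CH2:8][CH:4]=[C:1]3CCCC[C@H:3]3[S:2]2)cc1`. It holds C3, C1, C4 and C8 of the diene and S2 and C5 of the thiocarbonyl partner.

As drawn, from left to right, this step is a hetero-Diels-Alder reaction of a diene with a thiocarbonyl compound.

Two bonds form, C8-C5 and C3-S2. C4-C1 rises to a double bond. C8-C4 drops to a single bond, C1-C3 drops to a single bond, and C5-S2 drops to a single bond. The transition state is exo, with phenyl as the reference group. Two molecules enter and one leaves, so the saddle point can be set against the separated pair. How high does it stand above them? How far does that height move from one kind of energy to the next?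

Before any number comes the convention: unless the sentence names something else, read every energy as electronic energy at ωB97M-V/def2-TZVP on geometries from B3LYP-D3(BJ)/def2-SVP in the gas phase and every barrier as measured from the separated molecules. For the saddle point the calculation finds an 8.6 kcal/mol barrier at ωB97M-V/def2-TZVP//B3LYP-D3(BJ)/def2-SVP in the gas phase, in electronic energy, above the separated molecules.

The ladder of energies starts there. Its next rung is zero-point energy, where the same saddle point has a 9.8 kcal/mol barrier at ωB97M-V/def2-TZVP//B3LYP-D3(BJ)/def2-SVP in the gas phase, in electronic energy with zero-point energy, above the separated molecules. As a cross-check, at B3LYP-D3(BJ)/def2-SVP in the gas phase, electronic energy with zero-point energy in place of electronic energy raises the barrier, counted from the separated molecules, by 1.2 kcal/mol.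

Enthalpy is the rung after that, and here the step carries a 9.3 kcal/mol barrier at ωB97M-V/def2-TZVP//B3LYP-D3(BJ)/def2-SVP in the gas phase, in enthalpy, above the separated molecules. A second check adds that at B3LYP-D3(BJ)/def2-SVP in the gas phase, enthalpy in place of electronic energy moves the barrier, counted from the separated molecules, by 0.7 kcal/mol: the two values count as about the same.

Free energy comes next, and the harmonic treatment yields a 23.0 kcal/mol barrier at ωB97M-V/def2-TZVP//B3LYP-D3(BJ)/def2-SVP in the gas phase, in free energy (harmonic, 1 atm), above the separated molecules. A third check adds that at B3LYP-D3(BJ)/def2-SVP in the gas phase, free energy (harmonic, 1 atm) in place of electronic energy raises the barrier, counted from the separated molecules, by 14.4 kcal/mol. Changing the treatment of the low modes leads to a 24.1 kcal/mol barrier at ωB97M-V/def2-TZVP//B3LYP-D3(BJ)/def2-SVP in the gas phase, in free energy (low modes after Grimme, 1 atm), above the separated molecules.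

One choice remains on this ladder. The standard state of a free energy for dissolved species is the fixed concentration to which each species is referred, in place of the fixed pressure of a gas. With that reference, the harmonic treatment yields a 21.1 kcal/mol barrier at ωB97M-V/def2-TZVP//B3LYP-D3(BJ)/def2-SVP in the gas phase, in free energy (harmonic, 1 M), above the separated molecules. The low-mode treatment, with the same reference, yields a 22.2 kcal/mol barrier at ωB97M-V/def2-TZVP//B3LYP-D3(BJ)/def2-SVP in the gas phase, in free energy (low modes after Grimme, 1 M), above the separated molecules.

The step leads to `C1=C2CCCC[C@H]2S[C@H](c2ccccc2)C1`. The step has a reaction energy of -30.4 kcal/mol at ωB97M-V/def2-TZVP//B3LYP-D3(BJ)/def2-SVP in the gas phase, in electronic energy, between the minima at the two ends of the path. It also has a reaction energy of -24.0 kcal/mol at B3LYP-D3(BJ)/def2-SVP in the gas phase, in electronic energy, between the minima at the two ends of the path.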